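What stands on the reacting atoms? The step as drawn: `Clc1cccc(-c2ccccc2[C:5]2=[CH:4][C:3](=[O:2])[C:1](=[O:9])[O:10]2)c1>>Clc1cccc(-c2ccccc2[C:5]([CH:4]=[C:3]=[O:2])=[O:10])c1.[C-:1]#[O+:9]`. The ring with the two carbonyl groups has five members. C1 carries O9 and C3 carries O2, so these two carbonyl carbons sit side by side. O10 joins C1 to C5, and C4, with its single hydrogen, joins C5 to C3. C5 also bears an aryl ring, and that ring carries a second ring with a chlorine on it. Which atom leaves? On the right of the arrow C1 and O9 stand alone as carbon monoxide, so O10-C1 and C1-C3 both break. O10-C5 rises to a double bond, and C3-C4 rises to a double bond as well, while C4-C5 drops to a single bond and C1-O9 rises to a triple bond. The step drawn here, read from left to right, is a loss of carbon monoxide from a furan-2,3-dione to an alpha-oxoketene.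

What could one guess from the structures alone, with no number in hand? The forecaster reasoned that the lone pairs on O10 would push into C5. It expected that push to give O10-C1 a head start, with C1-C3 lagging until the new bonds at C3 developed. The forecaster reasoned that losing carbon monoxide would be favourable but that two strong bonds would have to break. It expected a transition state midway, since bond loss and pi bond gain should be balanced. The forecaster pictured one continuous motion through a single transition state.

First the terms: the level is B3LYP-D3(BJ)/def2-SVP in the gas phase and the energies are given in electronic energy, unless something else is named; a barrier is counted from the minimum at the reactant end of the path. By bond order is meant the Wiberg bond order in the IAO basis, by charge the IAO charge.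

Where does the transition state lie? The transition state comes at 48% of the stretch of the path in which the bonds change. How long are O10-C1 and C1-C3 around there? 49% into the stretch of the path in which the bonds change, the electronic energy at B3LYP-D3(BJ)/def2-SVP in the gas phase stands at 27.9 kcal/mol above the minimum at the reactant end of the path; O10-C1 is 2.08 Å long (bond order 0.24), C1-C3 is 2.09 Å long (0.35). How high is that saddle point? The calculation puts it at a barrier of 27.5 kcal/mol in electronic energy above the minimum at the reactant end of the path at ωB97M-V/def2-TZVP//B3LYP-D3(BJ)/def2-SVP in the gas phase. Beside that figure stands a barrier of 27.9 kcal/mol in electronic energy above the minimum at the reactant end of the path at B3LYP-D3(BJ)/def2-SVP in the gas phase. The blind forecast of 30.0 kcal/mol for the barrier in electronic energy above the minimum at the reactant end of the path at B3LYP-D3(BJ)/def2-SVP in the gas phase came out 2.1 kcal/mol too high.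

And the breaking pair, judged by bond order? The blind forecast that the transition state would be central does not hold: the two breaking bonds have made 67% of their change in bond order at the transition state, on average: by that measure (under 40% early, over 60% late) it is late; where it lies on the way, in per cent of the stretch, is another measure. Which bond stands further along at that saddle point? O10-C1 is further along than C1-C3 at the transition state. Do O10-C1 and C1-C3 change together or one after the other? The blind forecast that O10-C1 would change before C1-C3 along the path holds: along the path O10-C1 changes before C1-C3. In figures, O10-C1 is half changed at 26% of the stretch of the path in which the bonds change, and C1-C3 is half changed at 43% of that stretch. Is there a pause anywhere in all this? The blind forecast that the path would run in one stage holds: along the path the bonds change in one stage.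

What is left of O10-C1 and C1-C3 further on? 98% into the stretch of the path in which the bonds change, the electronic energy at B3LYP-D3(BJ)/def2-SVP in the gas phase stands at 22.9 kcal/mol above the minimum at the reactant end of the path; O10-C1 is 2.47 Å long (bond order 0.07), C1-C3 is 2.70 Å long (0.05). The point at 98% of that stretch is not the path's end: its energy stands 5.7 kcal/mol above the minimum at the product end of the path. The whole step carries a reaction energy of 17.2 kcal/mol in electronic energy between the minima at the two ends of the path at B3LYP-D3(BJ)/def2-SVP in the gas phase. The guess that losing carbon monoxide would be favourable does not hold in electronic energy at this level: the step is uphill.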